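Note to self: start with what sits where in `C[C:4](C)=[S+:5][O-:2].CC[C:9](C(=O)OC)=[CH2:6]>>CC[C@@:9]1(C(=O)OC)[O:2][S:5][C:4](C)(C)[CH2:6]1`. On the left is the sulfine, `C[C:4](C)=[S+:5][O-:2]`. Its carbon, C4, carries two methyl groups and no hydrogen, and it is doubly bonded to S5. S5 is drawn with a positive formal charge and stands in the middle of the chain C4, S5, O2. O2 is the end of that chain and is drawn with a negative formal charge. The other partner is the alkene `[CH2:6]=[C:9](CC)C(=O)OC`, with its double bond between C6 and C9. C6 is a bare methylene end with two hydrogens. C9 has no hydrogen: it bears an ethyl group and a methyl ester group, and the ester's carbonyl carbon is bonded directly to it. So one end of the alkene carries two substituents and the other end carries none.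

As drawn, from left to right, this step is a 1,3-dipolar cycloaddition of a sulfine (a thiocarbonyl oxide) to an alkene.

Now the bonds, read straight off the drawing. Two new bonds form: C4-C6 joins the sulfine carbon to the methylene end, and O2-C9 joins the sulfine oxygen to the carbon with the ethyl and ester groups. C4-S5 drops to a single bond. C6-C9 drops to a single bond. S5-O2 is drawn as a single bond on both sides. Nothing is marked as breaking outright, so every atom pair bonded at the start is still bonded at the end.

The product is `CC[C@:9]1(C(=O)OC)[CH2:6][C:4](C)(C)[S:5][O:2]1`, a saturated five-membered ring. Walking round it gives C9, O2, S5, C4, C6 and back to C9. The formal charges on S5 and O2 are gone, and S5 has O2 and C4 as its two neighbours. C4 keeps both methyl groups and now has C6 as a neighbour as well. C6 is a ring methylene between C4 and C9. C9 keeps the ethyl and ester groups, with O2 and C6 as its ring neighbours, and it is drawn as a stereocentre with one defined configuration. At the saddle point the five reacting atoms form a ring, and the shape of that transition state is endo, with the ester's carbonyl group s-cis to the C6-C9 double bond.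

A bond's progress is the share made of its change in Wiberg bond order from end to end of the path; the energies, electronic, in the gas phase, at B3LYP-D3(BJ)/def2-SVP, count from the complex of the two partners. The barrier comes to 15.3 kcal/mol, the reaction energy to -28.6 kcal/mol. At the saddle point C4-C6 measures 2.09 Å (bond order 0.46) and O2-C9 measures 2.37 Å (bond order 0.21). There the two forming bonds have come 34% of their way on the mean; in its class, 299 steps computed alike, the median is 37% and eight of ten lie between 33% and 39%: this step lies at the lower edge of that span, within a point of its end. Of these steps the half with a reaction energy of -30.6 kcal/mol or under has its saddle points at a median of 36%, the other half at 38%: in this class the bonds have come less far at the saddle points of the more downhill steps; this step is of the less downhill half. Three classes computed alike, in the order of their median reaction energies, each with that median and with the median of how far the bonds have come at its saddle points: 57 steps of the kind a 1,3-dipolar cycloaddition of an azomethine imine to an alkyne: -58.7 kcal/mol, 24%; this step's own class, 299 steps: -30.6 kcal/mol, 37%; 49 steps of the kind a loss of carbon monoxide from a pyrrole-2,3-dione to an imidoylketene: +39.7 kcal/mol, 75%. In this step's class the bonds have come within 4 points of the class's median in eight of ten or more of the steps: so much to allow for on a next step of the class; less far the more downhill that next step is. The def2-SVP basis is too small for the bonds of oxidised sulfur. On the same geometries the more reliable ωB97M-V/def2-TZVP gives this step a barrier of 23.3 kcal/mol and a reaction energy of -25.7 kcal/mol. At ωB97M-V/def2-TZVP the median reaction energy for this step's class would be about -27 kcal/mol in place of -30.6 kcal/mol. At ωB97M-V/def2-TZVP the median reaction energy for the loss of carbon monoxide from a pyrrole-2,3-dione to an imidoylketene would be about +31 kcal/mol in place of +39.7 kcal/mol.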